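We start with the groups on the reacting atoms, and the whole step goes on the board so that we can read them off: `C[C:4]#[N+:9][CH2-:1].C/[CH:7]=[N:5]/C>>C[C:4]1=[N:9][CH2:1][N:5](C)[C@H:7]1C`. On the left, C4 carries a methyl group and is triply bonded to N9, which bears the formal positive charge. N9 is joined to C1, a methylene end with the formal negative charge. In the partner, C7 carries a methyl group and a hydrogen, N5 carries a methyl group, and a double bond joins C7 and N5.

Reading across to the right, two bonds form, C4-C7 and C1-N5, and a five-membered ring closes through C4, N9, C1, N5 and C7. C7-N5 drops to a single bond, and C4-N9 drops from a triple to a double bond. As drawn, from left to right, this step is a 1,3-dipolar cycloaddition of a nitrile ylide to an imine.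

The saddle point and the minima on both sides are optimised at B3LYP-D3(BJ)/def2-SVP, and the other levels enter as single points on those structures. What does the climb to the saddle point cost at each level? And how far does each level stand from the geometry's own?

For the energies, barriers are counted from the separated molecules; unless something else is named they are given in electronic energy, in the gas phase, at B3LYP-D3(BJ)/def2-SVP. The climb comes out as a 4.7 kcal/mol barrier in electronic energy above the separated molecules at B3LYP-D3(BJ)/def2-SVP in the gas phase. Our first single point gives a 4.6 kcal/mol barrier in electronic energy above the separated molecules at M06-2X/6-31G(d)//B3LYP-D3(BJ)/def2-SVP in the gas phase. Keeping that functional and changing the basis set brings us to a 7.4 kcal/mol barrier in electronic energy above the separated molecules at M06-2X/def2-TZVP//B3LYP-D3(BJ)/def2-SVP in the gas phase. The remaining level yields a 6.7 kcal/mol barrier in electronic energy above the separated molecules at ωB97X-D/def2-SVP//B3LYP-D3(BJ)/def2-SVP in the gas phase.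

Now the other end of the step, the closed ring. The geometry's own level gives a -61.9 kcal/mol reaction energy in electronic energy between the separate, relaxed molecules of the two sides at B3LYP-D3(BJ)/def2-SVP in the gas phase. Our first single point brings a -70.9 kcal/mol reaction energy in electronic energy between the separate, relaxed molecules of the two sides at M06-2X/6-31G(d)//B3LYP-D3(BJ)/def2-SVP in the gas phase. Next comes a -64.7 kcal/mol reaction energy in electronic energy between the separate, relaxed molecules of the two sides at M06-2X/def2-TZVP//B3LYP-D3(BJ)/def2-SVP in the gas phase. The remaining level yields a -71.2 kcal/mol reaction energy in electronic energy between the separate, relaxed molecules of the two sides at ωB97X-D/def2-SVP//B3LYP-D3(BJ)/def2-SVP in the gas phase.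

We can now set each barrier beside the geometry's own, keeping the same order of levels. Starting again with our first single point, set against B3LYP-D3(BJ)/def2-SVP, M06-2X/6-31G(d)//B3LYP-D3(BJ)/def2-SVP moves the barrier, counted from the separated molecules, by 0.1 kcal/mol, which counts as about the same, both in electronic energy in the gas phase. With the basis set changed, set against B3LYP-D3(BJ)/def2-SVP, M06-2X/def2-TZVP//B3LYP-D3(BJ)/def2-SVP raises the barrier, counted from the separated molecules, by 2.7 kcal/mol, both in electronic energy in the gas phase. And for the remaining level, set against B3LYP-D3(BJ)/def2-SVP, ωB97X-D/def2-SVP//B3LYP-D3(BJ)/def2-SVP raises the barrier, counted from the separated molecules, by 2.0 kcal/mol, both in electronic energy in the gas phase.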